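`C=[C:4]([C:9](O)=[O:1])[C:2](N)=O`

Start with C4 in the reactant. It is an alkene carbon with a methylene end, and it carries two carbonyl carbons: C9 of a carboxylic acid group and C2 of a primary amide group. The step as drawn is `C=[C:4]([C:9](O)=[O:1])[C:2](N)=O>>C=[C:4]=[C:9](O)[O:1][C:2](N)=O`. Steps of two public data sets, computed anew, with the same pattern of forming, breaking and order-changing bonds between the same elements make up its class.

The reactant is an acrylic acid with the amide group on the same alkene carbon as the acid group. C9 holds a hydroxyl group and the carbonyl oxygen O1. C2 holds an amino group and a carbonyl oxygen of its own. Reactant and product are isomers, and both are neutral as drawn, with no charged atom on either side.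

Read across the arrow, the amide carbon changes partners. C2-C4 breaks, so C2 leaves the alkene carbon. C2-O1 forms, so C2 now sits on the oxygen that was the carbonyl oxygen of the acid. C9-O1 drops to a single bond, and C9-C4 rises to a double bond. One bond forms, one breaks, and two change order, all among the atoms C2, C4, C9 and O1. No hydrogen changes its place. At the saddle point these reacting atoms form a ring of four atoms.

The product is an allene carrying a carbamate: C4 shares one double bond with the methylene carbon and another with C9. C9 now bears the hydroxyl group and the carbamate oxygen O1, and C2 keeps its amino group and its carbonyl oxygen.

On geometries from B3LYP-D3(BJ)/def2-SVP throughout: electronic energies in the gas phase, with barriers from the minimum at the reactant end of the path. This step's barrier is 81.0 kcal/mol at B3LYP/def2-SVP and 81.5 kcal/mol at B3LYP-D3(BJ)/def2-SVP: it moves by +0.5 kcal/mol. In its class, 241 steps computed alike, the same change comes to +0.3 kcal/mol in the median and to between -0.4 kcal/mol and +0.7 kcal/mol in eight of ten: this step lies inside that span. Between B3LYP/def2-SVP and B3LYP-D3(BJ)/def2-SVP the class's median move is small, +0.3 kcal/mol: on a next step of this class computed alike it is the allowance that counts: 0.7 kcal/mol around the barrier at B3LYP/def2-SVP with the median added, as in eight of ten or more of these steps. This step's own sum, 81.3 kcal/mol, misses its barrier at B3LYP-D3(BJ)/def2-SVP by 0.2 kcal/mol: within the allowance; without the median added the miss is 0.5 kcal/mol; this step is itself among the 241 steps counted.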